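`C/[CH:9]=[CH:6]/C(=[OH+])[C:5](C(F)(F)F)=[CH2:1]`

The bonds to be made and broken are those among C1, C5, C6 and C9 in `C/[CH:9]=[CH:6]/C(=[OH+])[C:5](C(F)(F)F)=[CH2:1]>>C[C@@H:9]1[CH2:1][C+:5](C(F)(F)F)C(O)=[CH:6]1`. The step drawn here, read from left to right, is a Nazarov cyclisation. C1-C9 forms. C1-C5 drops to a single bond, and C6-C9 drops to a single bond. No bond on this list breaks.

What is the starting molecule? It is the open-chain cation `C=C(C(=[OH+])/C=C/C)C(F)(F)F`, a ketone with a proton on its oxygen. The formal positive charge is drawn on that oxygen, which carries one hydrogen and stands double-bonded to the central, unlabelled carbon. This central carbon carries a carbon chain on each side, and each chain holds one carbon-carbon double bond.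

What sits at the four reacting atoms? On one side of the central carbon stands C5, which bears the trifluoromethyl group and is double-bonded to C1. C1 is a methylene end with two hydrogens. On the other side stands C6, which bears one hydrogen and is double-bonded to C9. C9 bears one hydrogen and the methyl group, and this double bond is drawn trans. C1 and C9 are the two ends of a chain of five carbons, so a ring can close between them.

What is new in the product? `C[C@H:9]1[CH:6]=C(O)[C+:5](C(F)(F)F)[CH2:1]1` is a five-membered carbon ring, closed by the new bond C1-C9. C1 is now a ring methylene, and C9 is a stereocentre. The formal positive charge now stands on C5, beside the trifluoromethyl group. The oxygen is a neutral hydroxyl group, on a ring carbon double-bonded to C6.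

Counted from the reactant at its lowest located minimum: electronic energies, gas phase, geometries from B3LYP-D3(BJ)/def2-SVP throughout. From M06-2X/def2-TZVP to ωB97M-V/def2-TZVP this step's barrier goes from 22.6 kcal/mol to 21.6 kcal/mol: by -1.0 kcal/mol. The class's own record, 130 steps computed alike: a median move of -0.7 kcal/mol, eight of ten from -1.4 kcal/mol to -0.2 kcal/mol: this step lies inside that span. The barrier at M06-2X/def2-TZVP with the class's median added came within 0.7 kcal/mol of the barrier at ωB97M-V/def2-TZVP in eight of ten or more of these steps: allow for as much on a next step of the class. On this step itself 22.6 kcal/mol with the median added gives 21.9 kcal/mol, 0.3 kcal/mol from the 21.6 kcal/mol at ωB97M-V/def2-TZVP: within that allowance; with nothing added the two barriers lie 1.0 kcal/mol apart; this step is one of the 130 steps counted.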